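Look at the step as drawn: `CC(C)/[CH:1]=[S+:7]/[O-:8].FC(F)(F)C(F)(F)[CH:4]=[CH2:9]>>CC(C)[C@H:1]1[S:7][O:8][CH2:9][C@@H:4]1C(F)(F)C(F)(F)F`. What sits on the reacting atoms? C1 carries an isopropyl group and is double-bonded to S7, which in turn carries O8. On the alkene, C4 bears the pentafluoroethyl group and C9 is a bare methylene end. The step drawn here, read from left to right, is a 1,3-dipolar cycloaddition of a sulfine (a thiocarbonyl oxide) to an alkene. C1-C4 forms and O8-C9 forms, and a five-membered ring closes.

How high should the climb be? The forecaster reasoned that the pentafluoroethyl group would lower the alkene orbital energies by induction alone. It also expected the sulfine to be a relatively weak dipole because its carbon-sulfur pi bond would be low in energy. From these points the forecaster inferred its figure for the barrier. For the reaction energy, the forecaster reasoned that two pi bonds would be traded for two new sigma bonds and that the charge separation of the sulfine would be relieved. It argued that the weak sulfur-oxygen bond and the two neighbouring substituents would cap the energy released. The forecaster concluded that the step would be clearly downhill but would stay short of extremely exothermic.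

Now to the calculation. The level is ωB97M-V/def2-TZVP//B3LYP-D3(BJ)/def2-SVP in the gas phase and the energies are given in electronic energy, unless something else is named; a barrier is counted from the separated molecules. For the climb to the saddle point, the calculation gives an 18.5 kcal/mol barrier in electronic energy above the separated molecules at ωB97M-V/def2-TZVP//B3LYP-D3(BJ)/def2-SVP in the gas phase. The blind forecast of 17.0 kcal/mol for the barrier in electronic energy above the separated molecules at ωB97M-V/def2-TZVP//B3LYP-D3(BJ)/def2-SVP in the gas phase came out 1.5 kcal/mol too low, which counts as a hit.

What happens as you leave the bare electronic energy? Take zero-point energy first: here you find a 20.1 kcal/mol barrier in electronic energy with zero-point energy above the separated molecules at ωB97M-V/def2-TZVP//B3LYP-D3(BJ)/def2-SVP in the gas phase. The enthalpy of activation is the heat taken up at constant pressure in going from the starting molecules to the transition state, with vibrational and thermal energy included. For this step you read a 19.4 kcal/mol barrier in enthalpy above the separated molecules at ωB97M-V/def2-TZVP//B3LYP-D3(BJ)/def2-SVP in the gas phase. Free energy comes next, and here you meet a 33.6 kcal/mol barrier in free energy (harmonic, 1 atm) above the separated molecules at ωB97M-V/def2-TZVP//B3LYP-D3(BJ)/def2-SVP in the gas phase. Change the treatment of the low modes and you meet a 34.4 kcal/mol barrier in free energy (low modes after Grimme, 1 atm) above the separated molecules at ωB97M-V/def2-TZVP//B3LYP-D3(BJ)/def2-SVP in the gas phase. And the standard state? Changing it leads you to a 31.7 kcal/mol barrier in free energy (harmonic, 1 M) above the separated molecules at ωB97M-V/def2-TZVP//B3LYP-D3(BJ)/def2-SVP in the gas phase. Beside that figure stands a 32.5 kcal/mol barrier in free energy (low modes after Grimme, 1 M) above the separated molecules at ωB97M-V/def2-TZVP//B3LYP-D3(BJ)/def2-SVP in the gas phase.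

From where do you count? So far every climb has started at the separated molecules. The two partners can also form a complex, and from there the calculation has a 23.2 kcal/mol barrier in electronic energy above the complex of the two partners at ωB97M-V/def2-TZVP//B3LYP-D3(BJ)/def2-SVP in the gas phase. Turn now to the geometry calculation alone: counted from the complex of the two partners the barrier in electronic energy at B3LYP-D3(BJ)/def2-SVP in the gas phase is 8.6 kcal/mol higher than counted from the separated molecules. The depth of the complex is no sharp number here: in a double-zeta basis close partners borrow each other's basis functions, and that lowers both the complex and the transition state by a few kcal/mol against the separated molecules.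

Where does the step lead? The path has a reaction energy in electronic energy between the minima at the two ends of the path at ωB97M-V/def2-TZVP//B3LYP-D3(BJ)/def2-SVP in the gas phase that comes to -30.3 kcal/mol. The geometry method has a reaction energy in electronic energy between the minima at the two ends of the path at B3LYP-D3(BJ)/def2-SVP in the gas phase that comes to -36.6 kcal/mol. The step has a reaction energy in electronic energy between the separate, relaxed molecules of the two sides at ωB97M-V/def2-TZVP//B3LYP-D3(BJ)/def2-SVP in the gas phase that comes to -37.2 kcal/mol. The blind forecast of -28.0 kcal/mol for the reaction energy in electronic energy between the separate, relaxed molecules of the two sides at ωB97M-V/def2-TZVP//B3LYP-D3(BJ)/def2-SVP in the gas phase came out 9.2 kcal/mol too high.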